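The forecaster's first thought would be a ring opening with a hydrogen hop. I start where it started, with the drawing alone. The reactant is `CC1(O)C[C:4](C)(O)[C:8]1(N)[OH:3]`. It is a ring of four carbon atoms. C8 bears a hydroxyl group and an amino group. C4 bears a methyl group and a hydroxyl group. The product is `CC(O)(C[CH:4](C)O)[C:8](N)=[O:3]`, an open chain that ends in a primary amide.

I list what has to happen. C4-C8 breaks. O3-H3 breaks. C4-H3 forms. C8-O3 rises to a double bond. The atoms H3, O3, C8 and C4 make up the reacting array, a ring of four atoms.

Now the forecaster's weighing. The forecaster reasoned that a hydrogen shift across so small an array should cost energy. It reasoned that the hydroxyl hydrogen would have to bend toward a carbon at which it could not point well. The forecaster judged the saturated carbon a poor place for a hydrogen to land, and it thought that the ring bond would have to open a good way beforehand. On the other side, the forecaster expected the opening of the small ring to help. It reasoned that the amino group would lend its lone pair to the growing carbonyl group. The forecaster weighed these against each other and guessed a barrier between the extremes.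

On geometry, the forecaster expected the ring bond to be stretched beyond a normal single bond at the saddle point. It pictured the hydrogen roughly midway between oxygen and carbon, so the bond from oxygen to hydrogen should be clearly elongated. On position, the forecaster thought that an energy release would pull the saddle point toward the reactant side. It reasoned that the need to open the ring bond would push the other way. Its guess was a central transition state.

That is the forecast. I move to the optimised structures and go bond by bond.

I take the ring bond. The starting geometry has C4-C8 measuring 1.58 Å at the reactant end of the path. At the saddle point I find C4-C8 measuring 2.36 Å at the transition state. For this distance, the forecast of 2.05 Å for C4-C8 came out 0.31 Å too short.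

Then the hydroxyl bond. It begins with O3-H3 measuring 0.97 Å at the reactant end of the path. The saddle point shows O3-H3 measuring 1.07 Å at the transition state. The forecast of 1.30 Å for O3-H3 came out 0.23 Å too long.

The new bond to carbon comes next. The same structure has C4-H3 measuring 1.77 Å, and the path ends with C4-H3 measuring 1.10 Å at the product end of the path.

What moves in the imaginary mode? The saddle point carries a single imaginary frequency of 1365i cm-1. In that mode C4-H3 makes up 68% of the stretching of the three forming and breaking bonds in the imaginary mode, and O3-H3 makes up 30% of the stretching of the three forming and breaking bonds in the imaginary mode. For the ring bond, C4-C8 makes up 1% of the stretching of the three forming and breaking bonds in the imaginary mode.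

Lengths are one measure. I want bond orders as well, and a convention comes with them: by bond order is meant the Wiberg bond order in the IAO basis, by charge the IAO charge, at B3LYP-D3(BJ)/def2-SVP. With that settled, C4-C8 has made 78% of its change in bond order at the transition state. Next, O3-H3 has made 35% of its change in bond order, and C4-H3 has made 23% of its change in bond order. At the transition state, C4-C8 is further along than O3-H3, and at the transition state, C4-C8 is further along than C4-H3. The carbonyl bond in the making shows a C8-O3 bond order of 1.15 at the transition state.

Where does the charge go? On the carbon that takes the hydrogen I read 0.19 e on C4 at the reactant end of the path and -0.10 e on C4 at the transition state. The carbon that becomes the amide carbon has 0.29 e on C8 at the reactant end of the path and 0.43 e on C8 at the transition state.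

How does the path run as a whole? Along the path the bonds change in one stage, and along the path O3-H3 and C4-H3 change together. I average the progress: on average the three forming and breaking bonds stand at 45% of their change in bond order at the transition state. On where the saddle point sits, the blind forecast that the transition state would be central holds: the transition state is central.

Only the energies are left. I fix the convention: unless something else is named, an energy here is an electronic energy at M06-2X/def2-TZVP on geometries from B3LYP-D3(BJ)/def2-SVP in the gas phase, and a barrier is counted from the minimum at the reactant end of the path. Across the whole step the calculation gives a -28.8 kcal/mol reaction energy in electronic energy between the minima at the two ends of the path at M06-2X/def2-TZVP//B3LYP-D3(BJ)/def2-SVP in the gas phase. The climb to the saddle point comes out as a barrier of 60.0 kcal/mol in electronic energy above the minimum at the reactant end of the path at M06-2X/def2-TZVP//B3LYP-D3(BJ)/def2-SVP in the gas phase. Against that figure, the blind forecast of 42.0 kcal/mol for the barrier in electronic energy above the minimum at the reactant end of the path at M06-2X/def2-TZVP//B3LYP-D3(BJ)/def2-SVP in the gas phase came out 18.0 kcal/mol too low.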